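What could the forecaster see, and what not? It had the two drawn structures, the list of bonds that change, the level and the medium. It had no energy, no length and no bond order. The reactant `C[c:1]1[o:2][cH:9][n:6][cH:5]1` is a five-membered ring with a methyl group on C1. The product `C[CH:1]=[C:5]=[N:6][CH:9]=[O:2]` is an open chain. Three things can be read off the drawings. C1-O2 breaks, which opens the ring. C5-H5 breaks. C1-H5 forms, so the hydrogen moves to the neighbouring carbon.

How did the reasoning go from there? The forecaster reasoned that giving up the stabilisation of the ring would be costly. It thought that the methyl group could soften the step a little, but that this would not make up for the cost. The forecaster pictured the hydrogen passing through a bridged arrangement of three centres, and it expected such a passage to be expensive in itself. From this the forecaster concluded that the barrier would stand above those of ordinary rearrangements. The forecaster assumed a product that would lie above the reactant in energy, and it inferred that the saddle point would come late. The ring bond to oxygen should then be stretched but still within reach, and the hydrogen should already be bridging toward C1.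

What has to be known before anything else? Where the atoms are at the saddle point. It is a true saddle point with a single imaginary frequency of 552i cm-1. For the ring bond the optimised structures have a C1-O2 distance of 1.37 Å at the reactant end of the path and a C1-O2 distance of 3.00 Å at the transition state. On this length, the forecast of 2.05 Å for C1-O2 is 0.95 Å shorter than the calculated value. Where is the hydrogen? The donor side shows a C5-H5 distance of 1.09 Å at the reactant end of the path and a C5-H5 distance of 1.20 Å at the transition state. Toward the acceptor carbon the geometry has a C1-H5 distance of 1.54 Å. The forecast of 1.35 Å for C1-H5 is 0.19 Å shorter than the calculated value.

Which motion carries the system over the top? In the calculation, C1-H5 makes up 84% of the stretching of the three forming and breaking bonds in the imaginary mode, while C1-O2 makes up 5% of the stretching of the three forming and breaking bonds in the imaginary mode.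

How high is the climb? A convention is needed here: what follows is electronic energy at ωB97M-V/def2-TZVP on geometries from B3LYP-D3(BJ)/def2-SVP in the gas phase wherever nothing else is named, with each barrier counted from the minimum at the reactant end of the path. How much hangs on the functional? The barrier in electronic energy above the minimum at the reactant end of the path in the gas phase, always with the saddle point and the minima on both sides as optimised at B3LYP-D3(BJ)/def2-SVP, comes to 81.9 kcal/mol at B3LYP-D3(BJ)/def2-SVP, 84.9 kcal/mol at M06-2X/def2-TZVP and 83.7 kcal/mol at ωB97M-V/def2-TZVP. The value to be judged is a barrier of 83.7 kcal/mol in electronic energy above the minimum at the reactant end of the path at ωB97M-V/def2-TZVP//B3LYP-D3(BJ)/def2-SVP in the gas phase. As for the height, the blind forecast of 74.0 kcal/mol for the barrier in electronic energy above the minimum at the reactant end of the path at ωB97M-V/def2-TZVP//B3LYP-D3(BJ)/def2-SVP in the gas phase lies 9.7 kcal/mol under the calculated value.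

How far has each bond come at that point? Lengths alone leave this open, and a second convention is due: the charges are IAO charges and the bond orders are of Wiberg's kind, in the IAO basis, at B3LYP-D3(BJ)/def2-SVP. For the ring opening, C1-O2 has covered 94% of the way to its product bond order at the transition state. For the hydrogen's old bond, C5-H5 has covered 37% of the way to its product bond order, and for its new one, C1-H5 has covered 30% of the way to its product bond order. Over all of them, the three forming and breaking bonds have made 54% of their change in bond order on average. Where on the path does that put the transition state? The blind forecast that the transition state would be late does not hold: the saddle point is central.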